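Notes to self: the bonds to make and the bonds to lose in `CC(C)/[CH:8]=[S+:5]/[O-:7].C[C:4](C(F)(F)F)=[CH2:3]>>CC(C)[C@H:8]1[S:5][O:7][CH2:3][C@@:4]1(C)C(F)(F)F`.

The step drawn here, read from left to right, is a 1,3-dipolar cycloaddition of a sulfine (a thiocarbonyl oxide) to an alkene.

Two bonds form, C8-C4 and O7-C3, and nothing breaks outright: C8-S5 drops to a single bond and C4-C3 drops to a single bond.

Start with the sulfine, `CC(C)/[CH:8]=[S+:5]/[O-:7]`. C8 carries one hydrogen and an isopropyl group and is double-bonded to S5. S5 holds the formal positive charge. O7, joined to S5 by a single line, holds the formal negative charge. The atoms C8, S5 and O7 make a chain with C8 and O7 as its two ends, and those ends are the atoms that take on new partners. S5 gains no new partner.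

The alkene, `[CH2:3]=[C:4](C)C(F)(F)F`, has a terminal methylene, C3, double-bonded to C4. C4 carries a methyl group and a trifluoromethyl group and no hydrogen.

The pairing as drawn is specific: C8 goes to C4, the carbon with the two substituents, and O7 goes to the methylene end C3. At the saddle point the reacting atoms form a ring of five atoms, and the shape is exo. Endo and exo go by the alkene's methyl group here, and not by its trifluoromethyl group.

The product, `CC(C)[C@H:8]1[S:5][O:7][CH2:3][C@@:4]1(C)C(F)(F)F`, has a new five-membered ring of C8, S5, O7, C3 and C4, with no formal charge left. C8 now bears its hydrogen, its isopropyl group, S5 and C4. C4 has four carbon neighbours: the methyl carbon, the trifluoromethyl carbon, C3 and C8. C3 is a methylene between C4 and O7, and S5 stands between C8 and O7. C8 and C4 are both stereocentres as drawn.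

Barriers from the separated molecules, in electronic energy, in the gas phase, on geometries optimised at B3LYP-D3(BJ)/def2-SVP. Between B3LYP-D3(BJ)/def2-SVP and B3LYP-D3(BJ)/def2-TZVP this step's barrier moves by +11.3 kcal/mol: from 8.6 kcal/mol to 19.9 kcal/mol. In its class, 423 steps computed alike, the same change comes to +9.3 kcal/mol in the median and to between +7.8 kcal/mol and +11.0 kcal/mol in eight of ten: this step lies over the upper end of that span. A next step of this class computed alike: its barrier at B3LYP-D3(BJ)/def2-SVP plus the class's median, give or take 1.7 kcal/mol, is what to expect at B3LYP-D3(BJ)/def2-TZVP: it held in eight of ten or more of these steps. For this step the sum is 17.9 kcal/mol and the barrier at B3LYP-D3(BJ)/def2-TZVP 19.9 kcal/mol: 2.0 kcal/mol apart, outside the allowance.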